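What the forecaster could see was the pair of drawn structures, the list of changing bonds and the question asked; what it could not see was any number of the calculation. The reactant `N[CH:3]1[NH:4][CH:5]=[C:6]1N` is a four-membered ring made of C3, N4, C5 and C6. C3 and C6 each carry an amino group, and N4 carries a hydrogen. In the product `[H]/[N:4]=[CH:5]\[C:6](N)=[CH:3]\N` the ring is open. Between the two drawings C3-N4 breaks, C6-C3 rises to a double bond, C6-C5 drops to a single bond, and C5-N4 rises to a double bond.

The forecaster reasoned that the amino group on C3 would support positive character developing on that carbon as its bond to N4 lengthens. It thought that the second amino group would help to polarise the ring toward N4, and that N4 would take up the electron density of the breaking bond. The barrier was therefore expected to be below that of an unsubstituted carbocyclic analogue. The forecaster argued that opening a small ring into an extended conjugated chain should place the product considerably below the reactant. From this it inferred that the transition state would be early, with the ring bond only partly broken and the new double bonds only beginning to appear. The same reasoning led it to expect a stretched C3-N4 contact of intermediate length.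

The RGD1 data set reports no path followed from this saddle point at a DFT level; it assigned the saddle point to this reaction with a trained classifier. The saddle point and the energies are the set's: electronic energies at B3LYP-D3/TZVP in the gas phase, each side as the set optimised it. Ours, at B3LYP-D3(BJ)/def2-SVP on the set's geometries, are the bond orders (Wiberg, IAO basis) and the IAO charges. The direction told here is the opposite of the one that the set lists, and the barrier at the set's level is counted from the set's own energies of the saddle point and of the side told here as the reactant.

The geometry of the four-atom ring at the saddle point comes up before the energies. The optimised structure has C3-N4 at 2.00 Å at the transition state. On this distance, the forecast of 2.00 Å for C3-N4 was exactly right, which counts as a hit. The electron count between the same two atoms appears as a C3-N4 bond order of 0.52. The three other ring bonds are described by a C6-C3 bond order of 1.09, a C6-C5 bond order of 1.55 and a C5-N4 bond order of 1.33.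

The energies complete the description. For the ring closure that runs the other way the calculation finds a 41.4 kcal/mol reverse barrier above the product. The balance between the two sides is a -28.5 kcal/mol reaction energy. The ring opening itself has a 13.0 kcal/mol barrier above the reactant. Set against that height, the blind forecast of 22.0 kcal/mol for the barrier was 9.0 kcal/mol too high.

There remains the question of where the saddle point stands between the two drawings. As a share of the change from reactant to product, C3-N4 stands at 48% of its change in bond order at the transition state. The blind forecast that the transition state would be early does not hold: this is a central transition state.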